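I start with what is drawn. Here is the step: `Fc1cccc(C[S@H+:4][SiH2-:3])c1>>Fc1cccc(C[S:4][SiH3:3])c1`.

I read the left side. S4 holds three things: a methylene group, Si3 and H4. S4 carries the positive formal charge. Si3 carries the negative formal charge, and it holds two hydrogens beside its bond to S4. The methylene group leads to a benzene ring. That ring has six carbons and a fluorine on one of them. One ring carbon stands between the carbon with the fluorine and the carbon with the methylene group. The ring and its fluorine are drawn alike on both sides.

Now the right side. S4 holds the methylene group and Si3. Neither S4 nor Si3 carries a formal charge there. The former H4 stands on Si3, so that silicon has three hydrogens. I write down the drawn changes: Si3-H4 forms and S4-H4 breaks. One bond forms, one bond breaks, and H4 is the atom that moves between them.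

The step drawn here, read from left to right, is a shift of a hydrogen from sulfur to silicon in the Lewis adduct of a silylene with a single thiol molecule, the second half of the insertion into the S-H bond, computed in the gas phase.

So what I watch is H4, between S4 and Si3. I need two yardsticks for that, distances and bond orders. By bond order is meant the Wiberg bond order in the IAO basis, by charge the IAO charge. I need energies too. The level is B3LYP-D3(BJ)/def2-SVP in the gas phase, the energies are given in electronic energy and a barrier is counted from the minimum at the reactant end of the path, unless something else is named.

I look at H4 and its two bonds. The computed path tells me that the point at 26% of the stretch of the path in which the bonds change has an electronic energy at B3LYP-D3(BJ)/def2-SVP in the gas phase of 11.7 kcal/mol above the minimum at the reactant end of the path, with 2.00 Å for Si3-H4 (bond order 0.17), 1.40 Å for S4-H4 (0.79).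

Now the top of the climb. How high is it? The calculation gives a 14.2 kcal/mol barrier at B3LYP-D3(BJ)/def2-SVP in the gas phase, in electronic energy, above the minimum at the reactant end of the path. Beside it stands an 18.2 kcal/mol barrier at ωB97M-V/def2-TZVP//B3LYP-D3(BJ)/def2-SVP in the gas phase, in electronic energy, above the minimum at the reactant end of the path.

I take the next question. Where does the transition state lie? 60% of the stretch of the path in which the bonds change lies before the transition state. What kind of transition state is it? Judged by how far the bond changes have come at the transition state, 57% on average (under 40% early, over 60% late), the transition state is central; the per cent of the stretch says where it lies on the way, which is another measure. As for the shape of the path, the path runs in one stage.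

I go back to the two bonds on H4. S4-H4 is the one that breaks. Si3-H4 is the one that forms. I keep both labels in view. Then the point at 92% of the stretch of the path in which the bonds change has an electronic energy at B3LYP-D3(BJ)/def2-SVP in the gas phase of 8.7 kcal/mol above the minimum at the reactant end of the path, with 1.51 Å for Si3-H4 (bond order 0.84), 1.98 Å for S4-H4 (0.13).

The path goes on beyond the point at 92% of that stretch: the energy there is still 54.2 kcal/mol above the minimum at the product end of the path. The step has a -45.5 kcal/mol reaction energy at B3LYP-D3(BJ)/def2-SVP in the gas phase, in electronic energy, between the minima at the two ends of the path.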